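Which way round does this azide add across this nitro-bearing alkene, and how high is the barrier each way?

Both ways begin from the same two molecules, the azide `COc1ccc([N:2]=[N+:7]=[N-:3])cc1` and the alkene `C/[CH:1]=[CH:4]\[N+](=O)[O-]`. In the azide, N2 carries the benzene ring with its methoxy group, N7 is the middle nitrogen and N3 is the terminal one. In the alkene, C1 carries the methyl group, C4 carries the nitro group, and a double bond joins the two carbons. Both ways also share their outline. In each path two bonds form in the same step, and C1-C4 and N2-N7 each drop to a single bond. Each product holds a five-membered ring of three nitrogens and two carbons.

The fork lies in the pairing. The atoms that link up are the same four, N2 and N3 on one side and C1 and C4 on the other, and two pairings are open. In the path with the nitro-bearing carbon at the substituted nitrogen, drawn as `COc1ccc([N:2]=[N+:7]=[N-:3])cc1.C/[CH:1]=[CH:4]\[N+](=O)[O-]>>COc1ccc([N:2]2[N:7]=[N:3][C@@H:1](C)[C@H:4]2[N+](=O)[O-])cc1`, N2-C4 and N3-C1 form, and the product is `COc1ccc(N2N=N[C@@H](C)[C@H]2[N+](=O)[O-])cc1`. In the path with the nitro-bearing carbon at the terminal nitrogen, drawn as `COc1ccc([N:2]=[N+:7]=[N-:3])cc1.C/[CH:1]=[CH:4]\[N+](=O)[O-]>>COc1ccc([N:2]2[N:7]=[N:3][C@H:4]([N+](=O)[O-])[C@@H:1]2C)cc1`, N2-C1 and N3-C4 form, and the product is `COc1ccc(N2N=N[C@H]([N+](=O)[O-])[C@@H]2C)cc1`.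

Several questions are now open. How far have the new bonds come at each transition state? Does one new bond run ahead of its partner? How high is each barrier, and how do the two products compare?

Take the substituted-nitrogen side of the fork. At its transition state the reacting atoms form a ring of five atoms, and the optimised structure has 2.19 Å for N2-C4 and 1.97 Å for N3-C1 at the transition state of the nitro-bearing carbon at substituted nitrogen path. Lengths alone leave open how far each bond has come, and for that we need a measure: bond orders are Wiberg bond orders in the IAO basis, at B3LYP-D3(BJ)/def2-SVP. With that measure, on average the two forming bonds stand at 37% of their change in bond order at the transition state of the nitro-bearing carbon at substituted nitrogen path.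

Now put the same questions to the terminal-nitrogen side. Its optimised saddle point has 2.08 Å for N2-C1 and 2.14 Å for N3-C4 at the transition state of the nitro-bearing carbon at terminal nitrogen path. Here too we can ask for the progress of the new bonds, and on average the two forming bonds stand at 37% of their change in bond order.

With both structures in hand, we can turn to their heights. Energies are given in electronic energy at ωB97M-V/def2-TZVP//B3LYP-D3(BJ)/def2-SVP in the gas phase and a barrier is counted from the separated molecules, unless something else is named. In the calculation, from the nitro-bearing carbon at terminal nitrogen path to the nitro-bearing carbon at substituted nitrogen path the barrier in electronic energy above the separated molecules at ωB97M-V/def2-TZVP//B3LYP-D3(BJ)/def2-SVP in the gas phase goes up by 1.4 kcal/mol, from 16.0 kcal/mol to 17.4 kcal/mol. At ωB97M-V/def2-TZVP, the nitro-bearing carbon at terminal nitrogen path is favoured over the nitro-bearing carbon at substituted nitrogen path, of the paths computed. The levels tried divide on this verdict: only part of them name the same path.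

What sets the two transition states apart? Begin with the overall progress of bond making, the mean over both new bonds. The mean share of their change in bond order that the two forming bonds have made at the transition state of the nitro-bearing carbon at terminal nitrogen path, 37%, and that at the transition state of the nitro-bearing carbon at substituted nitrogen path, 37%, are about the same. Next, how evenly do the two new bonds share that progress? The synchronicity at the transition state of the nitro-bearing carbon at terminal nitrogen path, 0.94, is larger than that at the transition state of the nitro-bearing carbon at substituted nitrogen path, 0.76. Within each structure, which new bond has come further? At the transition state of the nitro-bearing carbon at substituted nitrogen path, N3-C1 is further along than N2-C4, while N2-C1 and N3-C4 are about equally far along at the transition state of the nitro-bearing carbon at terminal nitrogen path. And where on the way from the starting molecules to the ring do these saddle points stand? The transition state is early in both paths.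

What about the two products, once the rings are closed? The reaction energy in electronic energy between the separate, relaxed molecules of the two sides at ωB97M-V/def2-TZVP//B3LYP-D3(BJ)/def2-SVP in the gas phase on the nitro-bearing carbon at terminal nitrogen path, -28.9 kcal/mol, is higher than that on the nitro-bearing carbon at substituted nitrogen path, -33.8 kcal/mol.

Back at the level of the geometries, the barrier in electronic energy above the separated molecules at B3LYP-D3(BJ)/def2-SVP in the gas phase on the nitro-bearing carbon at terminal nitrogen path, 11.1 kcal/mol, and that on the nitro-bearing carbon at substituted nitrogen path, 10.8 kcal/mol, are about the same.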